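`[cH:2]1[cH:6][n:5][n:7][cH:10][n:4]1.C/[CH:11]=[CH:1]/C=O`

Two new bonds have to be made, C6-C1 and C10-C11, in the reaction `[cH:2]1[cH:6][n:5][n:7][cH:10][n:4]1.C/[CH:11]=[CH:1]/C=O>>C[C@H:11]1[C@H:10]2[N:7]=[N:5][C@H:6]([CH:2]=[N:4]2)[C@@H:1]1C=O`. No bond has to be broken outright; all else is a reshuffling of bonds that are already there. The two partners are the six-membered ring `[cH:2]1[cH:6][n:5][n:7][cH:10][n:4]1` and the open-chain aldehyde `C/[CH:11]=[CH:1]/C=O`. Read round the ring, the atoms run C2, C6, N5, N7, C10, N4 and back to C2: N5 and N7 are neighbours, N4 stands alone between C2 and C10, and each of the three carbons bears one hydrogen. C6 and C10 face each other across the ring, three bonds apart along either side. In the aldehyde the double bond C1-C11 carries the formyl group on C1 and the methyl group on C11. The labels say which end goes where: C1, the carbon with the formyl group, joins C6, and C11, the carbon with the methyl group, joins C10. The product `C[C@H:11]1[C@@H:10]2[N:4]=[CH:2][C@@H:6]([N:5]=[N:7]2)[C@@H:1]1C=O` is a bicyclic structure with C6 and C10 as bridgeheads, and three bridges of two atoms each run between them: N5 and N7, C2 and N4, C1 and C11. Each of C1, C6, C10 and C11 ends with four single bonds and is a stereocentre as drawn. Now the ring bonds. C6-N5 and N7-C10 each drop to a single bond, and C2-C6 and C10-N4 each drop to a single bond as well. N5-N7 rises to a double bond, C2-N4 rises to a double bond, and C1-C11 drops to a single bond. The carbon-oxygen double bond of the formyl group and the methyl group stand unchanged on both sides. All of this belongs to the same step, and the saddle point that joins these structures has the formyl group s-trans to the reacting double bond C1-C11.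

No structure was relaxed in a solvent: each number there rests on single points at the gas-phase geometries and is set against the gas phase; energies are electronic, at B3LYP-D3(BJ)/def2-SVP, the barrier counted from the complex of the two partners; 0.5 kcal/mol or less counts as about the same. For this saddle point the calculation finds a barrier of 25.7 kcal/mol in the gas phase. In the conductor-like model acetonitrile lowers the barrier by 0.6 kcal/mol and toluene lowers it by 0.3 kcal/mol: the second counts as about the same as in the gas phase. In SMD acetonitrile raises the barrier by 0.2 kcal/mol and toluene raises it by 1.2 kcal/mol: the first counts as about the same as in the gas phase. For toluene SMD leaves the barrier 1.5 kcal/mol above the conductor-like model's, the larger of the two gaps between the models. Charges are IAO charges. The labelled atoms are the ring atoms C2, C6, N5, N7, C10 and N4 and the alkene carbons C1 and C11, at which C6-C1 and C10-C11 form, N5-N7 and C2-N4 rise to double bonds, and C6-N5, N7-C10, C2-C6, C10-N4 and C1-C11 drop to single bonds. At the transition state the labelled atoms bear about as much charge, signs aside, as at the reactant end of the path. In every 100 steps computed alike whose labelled atoms bear about as much charge, signs aside, at the transition state, acetonitrile in the conductor-like model lowers the barrier in 51, raises it in 16 and leaves it about the same in 33: this step belongs to the 51 with the lower barrier; in SMD acetonitrile leaves this step's barrier about the same.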